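Student: When somebody quotes the barrier of this cycloaddition, which number do they mean?

Tutor: Let us begin with the bonds. The diene is `Br/[CH:7]=[CH:9]/[CH:1]=[CH2:2]` and its partner is `CO/[CH:5]=[CH:3]/C=O`. C2-C3 forms and C7-C5 forms, and with them a six-membered carbon ring closes in `CO[C@H:5]1[C@H:7](Br)[CH:9]=[CH:1][CH2:2][C@@H:3]1C=O`. Inside the diene, C2-C1 drops to a single bond, C9-C7 drops to a single bond, and C1-C9 rises to a double bond. In the other partner, C3-C5 drops to a single bond. C7 carries the bromine, C5 the methoxy group and C3 the aldehyde group. At the transition state the reacting atoms form a ring of six atoms, the diene is s-cis and the approach is endo.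

That is one saddle point. How high does it lie, and above what? Does the answer depend on where the count starts, and on the method that evaluates the energy at fixed geometries? Before any value is quoted a convention is needed: the level is ωB97M-V/def2-TZVP//B3LYP-D3(BJ)/def2-SVP in the gas phase and the energies are given in electronic energy, unless something else is named; a barrier is counted from the separated molecules.

Under that convention the calculation finds a barrier of 25.4 kcal/mol in electronic energy above the separated molecules at ωB97M-V/def2-TZVP//B3LYP-D3(BJ)/def2-SVP in the gas phase.

Now the starting point of the count. Two molecules that meet can settle into a complex, and this complex is a second possible zero. From there the same saddle point has a barrier of 26.7 kcal/mol in electronic energy above the complex of the two partners at ωB97M-V/def2-TZVP//B3LYP-D3(BJ)/def2-SVP in the gas phase. How far apart do the two zeros lie at the level of the geometry itself? There, counted from the complex of the two partners the barrier in electronic energy at B3LYP-D3(BJ)/def2-SVP in the gas phase is 2.8 kcal/mol higher than counted from the separated molecules. One caution: in a basis of this size each partner borrows the other's basis functions once the two are close, which lowers the complex and the transition state by a few kcal/mol against the separated molecules (basis-set superposition).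

Next the level of theory, with every geometry kept as it is. Set side by side, the barrier in electronic energy above the separated molecules in the gas phase, always with the saddle point and the minima on both sides as optimised at B3LYP-D3(BJ)/def2-SVP, comes to 19.0 kcal/mol at B3LYP-D3(BJ)/def2-SVP, 24.0 kcal/mol at B3LYP-D3(BJ)/def2-TZVP, 22.9 kcal/mol at ωB97X-D/def2-SVP, 27.9 kcal/mol at ωB97X-D/def2-TZVP and 25.4 kcal/mol at ωB97M-V/def2-TZVP.

Each of these can also be read as a shift against the geometry's own level. With the basis set exchanged, in electronic energy in the gas phase, the change from B3LYP-D3(BJ)/def2-SVP to B3LYP-D3(BJ)/def2-TZVP//B3LYP-D3(BJ)/def2-SVP raises the barrier, counted from the separated molecules, by 5.1 kcal/mol. With the functional exchanged, in electronic energy in the gas phase, the change from B3LYP-D3(BJ)/def2-SVP to ωB97X-D/def2-SVP//B3LYP-D3(BJ)/def2-SVP raises the barrier, counted from the separated molecules, by 4.0 kcal/mol. With both exchanged, in electronic energy in the gas phase, the change from B3LYP-D3(BJ)/def2-SVP to ωB97X-D/def2-TZVP//B3LYP-D3(BJ)/def2-SVP raises the barrier, counted from the separated molecules, by 8.9 kcal/mol.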